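Question: for the hydrogen shift that turns `[O:3]=[CH:2][C:5]#[C:7][CH2:8]O` into `OC=C=C=CO`, how high is the barrier at each level applied to it, and how does each of these levels differ from the level of the geometry?

The bonds change within a ring of six atoms at the saddle point: H8, C8, C7, C5, C2 and O3. The labelled reaction is `O[CH2:8][C:7]#[C:5][CH:2]=[O:3]>>O[CH:8]=[C:7]=[C:5]=[CH:2][OH:3]`. In the reactant H8 sits on C8, the carbon that also bears the hydroxyl group, and O3 is the oxygen of the aldehyde group at the other end of the chain. Between them lies the triple bond C7-C5. One bond breaks, C8-H8, and one bond forms, O3-H8. The four bonds of the chain between these ends change their order in alternation. C8-C7 rises to a double bond. C7-C5 goes from triple to double as drawn. C5-C2 rises to a double bond. C2-O3 drops to a single bond. The product is thus a chain of three cumulated double bonds with a hydroxyl group at each end.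

The saddle point and the minima on both sides of it were optimised at B3LYP-D3(BJ)/def2-SVP; every other level is a single point on those geometries. What is open: how high is the barrier at the geometry's own level, what does each of the other levels give, and what does the product cost against the reactant?

A convention comes before any energy: what follows is electronic energy at B3LYP-D3(BJ)/def2-SVP in the gas phase wherever nothing else is named, with each barrier counted from the minimum at the reactant end of the path. For the hydrogen transfer, the barrier in electronic energy above the minimum at the reactant end of the path in the gas phase, always with the saddle point and the minima on both sides as optimised at B3LYP-D3(BJ)/def2-SVP, comes to 55.8 kcal/mol at B3LYP-D3(BJ)/def2-SVP, 57.4 kcal/mol at B3LYP/def2-SVP, 60.8 kcal/mol at M06-2X/def2-TZVP and 59.9 kcal/mol at ωB97M-V/def2-TZVP.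

Now the reaction energies, in the same order of levels. The geometry's own level yields a 6.7 kcal/mol reaction energy in electronic energy between the minima at the two ends of the path at B3LYP-D3(BJ)/def2-SVP in the gas phase. With the dispersion term left out, the result is a 6.7 kcal/mol reaction energy in electronic energy between the minima at the two ends of the path at B3LYP/def2-SVP//B3LYP-D3(BJ)/def2-SVP in the gas phase. Next comes a 9.4 kcal/mol reaction energy in electronic energy between the minima at the two ends of the path at M06-2X/def2-TZVP//B3LYP-D3(BJ)/def2-SVP in the gas phase. The fourth value is a 12.0 kcal/mol reaction energy in electronic energy between the minima at the two ends of the path at ωB97M-V/def2-TZVP//B3LYP-D3(BJ)/def2-SVP in the gas phase.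

Then the shifts of the barrier against the geometry's own level. As for dispersion, at B3LYP-D3(BJ)/def2-SVP, in electronic energy, the D3(BJ) dispersion term lowers the barrier, counted from the minimum at the reactant end of the path, by 1.5 kcal/mol. For the next level, going from B3LYP-D3(BJ)/def2-SVP to M06-2X/def2-TZVP//B3LYP-D3(BJ)/def2-SVP, in electronic energy in the gas phase, raises the barrier, counted from the minimum at the reactant end of the path, by 5.0 kcal/mol. Finally, going from B3LYP-D3(BJ)/def2-SVP to ωB97M-V/def2-TZVP//B3LYP-D3(BJ)/def2-SVP, in electronic energy in the gas phase, raises the barrier, counted from the minimum at the reactant end of the path, by 4.0 kcal/mol.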